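In `CC(C)C[C@@H:9]1[CH:2]=[CH:7][CH2:5][S:3]1(=O)=O>>CC(C)C/[CH:9]=[CH:2]\[CH:7]=[CH2:5].O=[S:3]=O`, the bonds to be broken are C9-S3 and C5-S3, and C9-C2 and C7-C5 are the bonds that have to rise to double bonds. As drawn, from left to right, this step is a cheletropic loss of sulfur dioxide from a 3-sulfolene to a diene. The reactant, `CC(C)C[C@@H:9]1[CH:2]=[CH:7][CH2:5][S:3]1(=O)=O`, is a five-membered ring of S3, C9, C2, C7 and C5. S3 is a sulfone sulfur: it bears two doubly bonded oxygen atoms and is bonded to the ring carbons C9 and C5. C2 and C7 are the alkene carbons of the ring, each with one hydrogen, and the double bond C2-C7 joins them. C9 lies between S3 and C2; it bears one hydrogen and an isobutyl group, and it is the one stereocentre of the molecule. C5 lies between C7 and S3 and is a methylene carbon with two hydrogens. The two carbon-sulfur bonds are unlike as drawn: C9-S3 ends at a substituted ring carbon, C5-S3 at an unsubstituted one. The isobutyl group is a methylene attached to C9, then a branching carbon with two methyl groups, and none of its bonds stands among those that change. C9-S3 and C5-S3 break, and S3 leaves with its two oxygen atoms as a separate molecule of sulfur dioxide, `O=S=O`. C2-C7 drops to a single bond, while C9-C2 and C7-C5 each rise to a double bond. The organic product, `[CH2:5]=[CH:7]/[CH:2]=[CH:9]\CC(C)C`, is an open chain: C5 is now a terminal methylene, C9 has lost its stereocentre, and the new C9-C2 double bond is drawn cis, with the isobutyl group on C9 and C7 on C2 on the same side. Counted from the reactant at its lowest located minimum; in this class one molecule passes through the saddle point; all at B3LYP-D3(BJ)/def2-SVP, geometries and harmonic frequencies too, as an ideal gas at 298.15 K and 1 atm. The Gibbs free energy of activation is the electronic barrier plus the changes in zero-point energy and thermal enthalpy, plus the entropy term, which is minus the temperature times the change in entropy. This reaction's barrier: 24.7 kcal/mol in electronic energy, 21.0 kcal/mol in free energy; the correction is -3.7 kcal/mol. One molecule keeps its translation and nearly all its rotation: the entropy term alone comes to -2.0 kcal/mol. Over 488 counted reactions of the class: a median of -2.6 kcal/mol, -3.3 kcal/mol to -1.8 kcal/mol for four in five; here it lies under that range. For a further reaction of the class: its electronic barrier less 2.6 kcal/mol, margin 0.8 kcal/mol: enough in at least four of five counted reactions. 24.7 kcal/mol less 2.6 kcal/mol leaves 22.1 kcal/mol; computed: 21.0 kcal/mol; the gap, 1.1 kcal/mol, lies outside the margin. On the same geometries the more reliable ωB97M-V/def2-TZVP gives this step an electronic barrier of 37.9 kcal/mol.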